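`CC(C)[C:8]([C:1](C)=[O:4])=[C:5]=[O:9].C1C[C:6](=[O:3])C1`

Two bonds have to form: O4-C6 and C5-O3. C6-O3 drops to a single bond, O4-C1 drops to a single bond, C8-C5 drops to a single bond, and C1-C8 rises to a double bond. For the isopropyl member the whole reaction reads `CC(C)[C:8]([C:1](C)=[O:4])=[C:5]=[O:9].C1C[C:6](=[O:3])C1>>CC(C)[C:8]1=[C:1](C)[O:4][C:6]2(CCC2)[O:3][C:5]1=[O:9]`, and for the oxazol-2-yl member `C[C:1](=[O:4])[C:8](c1ncco1)=[C:5]=[O:9].C1C[C:6](=[O:3])C1>>C[C:1]1=[C:8](c2ncco2)[C:5](=[O:9])[O:3][C:6]2(CCC2)[O:4]1`.

Both members start from the same ketone, `[O:3]=[C:6]1CCC1`. The one change is the group on C8: isopropyl in `C[C:1](=[O:4])[C:8](=[C:5]=[O:9])C(C)C`, oxazol-2-yl in `C[C:1](=[O:4])[C:8](=[C:5]=[O:9])c1ncco1`. C8 itself carries neither O4-C6 nor C5-O3. It sits next to C5, one end of the new bond C5-O3, and next to C1, which is bonded to O4.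

Questions for later me: what does swapping this one group do to the barrier? What happens at C5-O3, right beside the group's carbon, and what at O4-C6, across the forming ring?

Energies now, and the convention for them: barriers are counted from the separated molecules; unless something else is named they are given in electronic energy, in the gas phase, at ωB97M-V/def2-TZVP//B3LYP-D3(BJ)/def2-SVP. With the group swapped, from the oxazol-2-yl member to the isopropyl member the barrier in electronic energy above the separated molecules at ωB97M-V/def2-TZVP//B3LYP-D3(BJ)/def2-SVP in the gas phase goes up by 3.6 kcal/mol, from 3.8 kcal/mol to 7.4 kcal/mol.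

On to the two saddle points, with a note on terms: by bond order is meant the Wiberg bond order in the IAO basis, by charge the IAO charge, at B3LYP-D3(BJ)/def2-SVP. Start at C5-O3, the new bond at the carbon beside the group. The two members are about the same in the C5-O3 distance, the charge on O4, the charge on C5, the charge on C6 and the charge on O3, all at the transition state. Over at O4-C6, O4-C6 at the transition state of the oxazol-2-yl member, 2.33 Å, is longer than that bond at the transition state of the isopropyl member, 2.26 Å.

How do the two new bonds stand against each other inside each saddle point? At the transition state of the oxazol-2-yl member, C5-O3 is further along than O4-C6, with O4-C6 at the transition state of the oxazol-2-yl member, 2.33 Å, is longer than C5-O3, 1.98 Å. For the other member, C5-O3 at the transition state of the isopropyl member, 1.99 Å, is shorter than O4-C6, 2.26 Å.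

As for the position along the path, the transition state is early in both members. Where the step ends, the reaction energy in electronic energy between the separate, relaxed molecules of the two sides at ωB97M-V/def2-TZVP//B3LYP-D3(BJ)/def2-SVP in the gas phase for the oxazol-2-yl member, -28.9 kcal/mol, and that for the isopropyl member, -28.8 kcal/mol, are about the same. Then the barriers once again: the barrier in electronic energy above the separated molecules at B3LYP-D3(BJ)/def2-SVP in the gas phase for the isopropyl member, 2.9 kcal/mol, is higher than that for the oxazol-2-yl member, -0.7 kcal/mol.

Which way does the O4-C6 distance go with the barrier in this pair?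

In this pair the lower barrier in electronic energy above the separated molecules at ωB97M-V/def2-TZVP//B3LYP-D3(BJ)/def2-SVP in the gas phase goes with the longer O4-C6 distance at the transition state.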